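Start with the groups that sit on or next to the reacting atoms, as you see them drawn here: `N#CC[N:3]=[N+:7]=[N-:1].C1CC([CH:5]=[CH2:9])C1>>N#CC[N:3]1[N:7]=[N:1][CH2:9][C@H:5]1C1CCC1`. As drawn, from left to right, this step is a 1,3-dipolar cycloaddition of an azide to an alkene.

What are the two molecules? On the left stands `N#CC[N:3]=[N+:7]=[N-:1]`, with a chain of three nitrogens. Which group sits on N3? A methylene carbon that carries a cyano group. N3 is joined to N7 by a double bond, and N7 is joined to N1 by a double bond. N7 bears a formal plus charge and N1 a formal minus charge; N1 is the open end of the chain and carries no substituent.

The partner is `[CH2:9]=[CH:5]C1CCC1`. Its double bond links C5 and C9. What sits on these two carbons? C5 carries one hydrogen and a cyclobutane ring, a ring of four carbons. C9 is a methylene end with two hydrogens and no other group.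

Which atoms are newly joined? Read the labels across the arrow. N3, the nitrogen with the substituent, is bonded to C5, the carbon with the ring: N3-C5 forms. N1, the open end of the chain, is bonded to the methylene end: N1-C9 forms. N3-N7 drops to a single bond, and C5-C9 drops to a single bond. The drawing has a double bond between N7 and N1 on each side of the arrow.

What stands on the right? It is `N#CC[N:3]1[N:7]=[N:1][CH2:9][C@H:5]1C1CCC1`, with a new five-membered ring of N3, N7, N1, C9 and C5 and no formal charges. N3 now bears three single bonds, and C5 is drawn as a stereocentre.

In this class two molecules meet at the saddle point; level, geometries and harmonic frequencies: B3LYP-D3(BJ)/def2-SVP, gas phase; both barriers count from the separated molecules. Zero-point energy is what a molecule's vibrations keep at absolute zero; a barrier takes in its change from starting point to saddle point. The barrier goes from 10.1 kcal/mol in electronic energy to 11.3 kcal/mol with zero-point energy: by +1.2 kcal/mol. Over 470 counted reactions of the class: a median of +1.1 kcal/mol, +0.9 kcal/mol to +1.4 kcal/mol for four in five. What to try on a further reaction of the class: add 1.1 kcal/mol, allow a margin of 0.3 kcal/mol; at least four cases in five stayed inside that. This reaction's own sum, 11.2 kcal/mol, misses the computed 11.3 kcal/mol by 0.1 kcal/mol: inside the margin.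

How often such an estimate holds was counted on some computed cases of the class; for further cases it may hold less often.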